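`O=[C:9]1[O:11][C@@H:8]2[CH:10]=[CH:2][C@@:3]1(Cl)[C:5](c1ccco1)=[CH:1]2`

Notes to self: read the groups first. C3 carries the chlorine and is bonded to C9, the carbonyl carbon. Next to C3 stands C5, which carries the furyl ring. The other bridgehead, C8, holds one hydrogen and is bonded to O11, the ring oxygen on C9. C9 and O11 therefore make a bridge of two atoms between C3 and C8. The six-membered carbon ring holds two double bonds. They lie between C10 and C2 and between C5 and C1.

Drawn out, the step is `O=[C:9]1[O:11][C@@H:8]2[CH:10]=[CH:2][C@@:3]1(Cl)[C:5](c1ccco1)=[CH:1]2>>O=[C:9]=[O:11].Cl[c:3]1[cH:2][cH:10][cH:8][cH:1][c:5]1-c1ccco1`. As drawn, from left to right, this step is a retro-Diels-Alder loss of carbon dioxide from the bicyclic adduct of a 2-pyrone and an alkyne. Two bonds break, C3-C9 and C8-O11. C9 and O11 leave as carbon dioxide, and a benzene ring stays behind with the chlorine on C3 and the furyl ring on C5.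

The forecaster reasoned that both bonds and both pi systems would change in the same motion, through a single transition state with no intermediate. The forecaster expected a large driving force from the new ring and from carbon dioxide, and that should place the transition state early. The forecaster judged that the bicyclic skeleton and the gain of the aromatic ring would lower the barrier, and it reasoned its way to one figure for it. The forecaster argued that C8-O11 would be the polar bond, with charge well accommodated on the departing fragment and on C8. C3-C9 should then follow, and C8-O11 would be the more advanced bond at the transition state.

Now the path itself. The level is B3LYP-D3(BJ)/def2-SVP in the gas phase and the energies are given in electronic energy, unless something else is named; a barrier is counted from the minimum at the reactant end of the path. The bond orders are of Wiberg's kind, in the IAO basis. The two bonds to watch are C3-C9 and C8-O11: at 3% of the stretch of the path in which the bonds change the electronic energy at B3LYP-D3(BJ)/def2-SVP in the gas phase is 3.3 kcal/mol above the minimum at the reactant end of the path, with C3-C9 at 1.61 Å (bond order 0.83), C8-O11 at 1.59 Å (0.80).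

Where does the transition state lie? The transition state lies at 34% of the stretch of the path in which the bonds change. On its position, the blind forecast that the transition state would be early holds: the two breaking bonds have made 38% of their change in bond order at the transition state, on average: by that measure (under 40% early, over 60% late) it is early; where it lies on the way, in per cent of the stretch, is another measure.

The height of the saddle point next. The calculation gives a barrier in electronic energy above the minimum at the reactant end of the path at ωB97M-V/def2-TZVP//B3LYP-D3(BJ)/def2-SVP in the gas phase that comes to 17.7 kcal/mol. Beside it stands a barrier in electronic energy above the minimum at the reactant end of the path at B3LYP-D3(BJ)/def2-SVP in the gas phase that comes to 12.5 kcal/mol. The blind forecast of 27.0 kcal/mol for the barrier in electronic energy above the minimum at the reactant end of the path at B3LYP-D3(BJ)/def2-SVP in the gas phase was 14.5 kcal/mol too high.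

Do C3-C9 and C8-O11 change together or one after the other? C8-O11 reaches half of its change at 36% of the stretch of the path in which the bonds change, and C3-C9 reaches half of its change at 49% of that stretch. At the transition state, C3-C9 is less advanced than C8-O11. Turning to the sequence of these two bonds, the blind forecast that C8-O11 would change before C3-C9 along the path has the numbers leaning in its favour: they put C8-O11 ahead, though not by enough on every measure for a firm call. The forecast that the path would run in one stage holds: along the path the bonds change in one stage.

Then C3-C9 and C8-O11 once more: at 78% of the stretch of the path in which the bonds change the electronic energy at B3LYP-D3(BJ)/def2-SVP in the gas phase is 11.6 kcal/mol below the minimum at the reactant end of the path, with C3-C9 at 2.20 Å (bond order 0.16), C8-O11 at 2.20 Å (0.07). The point at 78% of that stretch is not the path's end: its energy stands 44.9 kcal/mol above the minimum at the product end of the path. The step has a reaction energy of -56.5 kcal/mol in electronic energy between the minima at the two ends of the path at B3LYP-D3(BJ)/def2-SVP in the gas phase.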